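`Fc1cc(F)cc([C:6]2=[C:2](Cl)[C:4](=[O:3])[C:8](=[O:9])[O:1]2)c1>>[O+:9]#[C-:8].Fc1cc(F)cc([C:6](=[O:1])[C:2](Cl)=[C:4]=[O:3])c1`

`CC(C)[C:6]1=[C:2](Cl)[C:4](=[O:3])[C:8](=[O:9])[O:1]1>>CC(C)[C:6]([C:2](Cl)=[C:4]=[O:3])=[O:1].[C-:8]#[O+:9]`

Taken from left to right as drawn, the one reaction is a loss of carbon monoxide from a furan-2,3-dione to an alpha-oxoketene and so is the other.

A single group separates the two reactions: the 3,5-difluorophenyl member carries a 3,5-difluorophenyl ring on C6, where the isopropyl member carries an isopropyl group. The left-hand side of each reaction is one molecule, a five-membered ring of O1, C6, C2, C4 and C8, with a chlorine on C2, O3 on C4 and O9 on C8. The right-hand side of each is two molecules: carbon monoxide, made of C8 and O9, and an open chain in which C6 is a carbonyl carbon bonded to O1, and C2 bears the chlorine and is joined to the ketene carbon C4, which carries O3. The drawing is the same for both members in what changes. Two ring bonds are gone, O1-C8 and C8-C4, and the ring is open. O1-C6 rises to a double bond, and so does C4-C2. C2-C6 drops to a single bond. C8-O9 rises to a triple bond. The varied group is bonded to C6 on both sides, and C6 is an atom whose bonds change, through O1-C6 and C2-C6. Neither of the broken bonds ends on C6: O1, at one end of O1-C8, is next to it, and C8 is two bonds from it.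

Neither the kind of energy nor the medium changes: each number is an electronic reaction energy in the gas phase; for both members the reaction energy is taken between the separate, relaxed molecules of the two sides, right-hand side less left-hand side; two reaction energies within 1.0 kcal/mol of each other are too close to call; otherwise the more negative one is named as the lower; the four numbers rest on the structures optimised at B3LYP-D3(BJ)/def2-SVP.

At M06-2X/def2-TZVP the reaction energy of the 3,5-difluorophenyl member is 21.0 kcal/mol and that of the isopropyl member 19.4 kcal/mol; the difference comes to 1.6 kcal/mol, and the lower value belongs to the isopropyl member.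

The 3,5-difluorophenyl member has a reaction energy of 19.7 kcal/mol at ωB97M-V/def2-TZVP, the isopropyl member one of 19.0 kcal/mol, 0.7 kcal/mol from each other: no lower member is named.

Run the isopropyl member's reaction forwards and the 3,5-difluorophenyl member's backwards, on paper: the energy of that exchange is the isopropyl member's reaction energy less the 3,5-difluorophenyl member's.

The step from M06-2X/def2-TZVP to ωB97M-V/def2-TZVP changes the reaction energy of the 3,5-difluorophenyl member by -1.3 kcal/mol and that of the isopropyl member by -0.4 kcal/mol; that takes the difference from -1.6 kcal/mol to -0.7 kcal/mol: a change of 0.9 kcal/mol.

For this class the count runs over 345 pairs, which draw on 238 reactions: by size, reaction energies shift by 0.6 kcal/mol in the median and differences change by 0.2 kcal/mol; eight in ten differences change by no more than 0.7 kcal/mol; a lower member can be named at M06-2X/def2-TZVP in 197 pairs: at ωB97M-V/def2-TZVP the same member is lower in 184, the other in none, and the call is too close in 13; that count includes this pair.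

If the pair is a new one of this class, carry the difference at M06-2X/def2-TZVP over unchanged; eight times out of ten the difference at ωB97M-V/def2-TZVP lies within 0.7 kcal/mol of that; in 184 of the 197 ranked pairs the lower member stays the same; the 0.2 kcal/mol of a difference compares with 0.6 kcal/mol for a reaction energy on its own: at least double; what is measured is the change of level, not the error of either level.

For this pair the rule is off by 0.9 kcal/mol, a miss outside the 0.7 kcal/mol that covers eight pairs in ten; and a ranking is possible at M06-2X/def2-TZVP (the isopropyl member lower) but not at ωB97M-V/def2-TZVP.

How often such an estimate holds was counted on some computed cases of the class; for further cases it may hold less often.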